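`c1cncc(/[C:3](=[CH:5]\COC[CH:9]=[CH2:6])[CH:2]=[CH2:1])c1`

We start with what is on the board. C3 carries a pyridine ring and sits between C2 and C5. C3 is double-bonded to C5, and C2 is double-bonded to the methylene end C1. C2 carries one hydrogen and no other group. C5 carries a chain of three atoms, a methylene group, an oxygen and another methylene group, and that chain ends at C9. C9 is double-bonded to the methylene end C6. So C1 and C6 each carry two hydrogens, while C5 and C9 each carry one hydrogen and one end of the chain. The whole step goes on one line: `c1cncc(/[C:3](=[CH:5]\COC[CH:9]=[CH2:6])[CH:2]=[CH2:1])c1>>c1cncc([C:3]2=[CH:2][CH2:1][CH2:6][C@@H:9]3COC[C@@H:5]32)c1`.

As drawn, from left to right, this step is an intramolecular Diels-Alder reaction.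

C1-C6 and C5-C9 are the two new bonds. C3-C2 rises to a double bond, while C5-C3, C2-C1 and C9-C6 each drop to a single bond. The drawn product has a six-membered carbocycle carrying the pyridine ring, fused to a five-membered ring that holds the oxygen. C5 and C9 are the atoms that those rings share.

The forecaster reasoned that neither the terminal alkene nor the pyridine-bearing chain would be electronically activated, and that the tether would supply proximity instead. The barrier should then sit in the typical range for an unactivated alkene and be lowered somewhat by the tether. The forecaster expected C5-C9 to change before C1-C6, since the tether should hold C5 and C9 close. Both bonds should close in one passage with no intermediate, so the path should run in one stage. The forecaster expected a central transition state.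

Now we turn to the calculation and walk the path from the reactant end, with two conventions on the board. Unless the sentence names something else, read every energy as electronic energy at B3LYP-D3(BJ)/def2-SVP in the gas phase and every barrier as measured from the minimum at the reactant end of the path. Charges are IAO charges and bond orders are Wiberg bond orders in the IAO basis.

Let us keep our eyes on C5-C9 and C1-C6: in the calculation, once 2% of the stretch of the path in which the bonds change lies behind, the electronic energy at B3LYP-D3(BJ)/def2-SVP in the gas phase has come to 9.1 kcal/mol above the minimum at the reactant end of the path; C5-C9 measures 2.69 Å (bond order 0.05), C1-C6 measures 2.70 Å (0.06).

Where does the transition state lie? 43% of the stretch of the path in which the bonds change lies before the transition state. The blind forecast that the transition state would be central does not hold: judged by how far the bond changes have come at the transition state, 35% on average (under 40% early, over 60% late), the transition state is early; the per cent of the stretch says where it lies on the way, which is another measure.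

How high does that point stand? The calculation gives a barrier that comes to 24.0 kcal/mol in electronic energy above the minimum at the reactant end of the path at ωB97M-V/def2-TZVP//B3LYP-D3(BJ)/def2-SVP in the gas phase. Beside it we write a barrier that comes to 19.0 kcal/mol in electronic energy above the minimum at the reactant end of the path at B3LYP-D3(BJ)/def2-SVP in the gas phase. The blind forecast of 26.0 kcal/mol for the barrier in electronic energy above the minimum at the reactant end of the path at B3LYP-D3(BJ)/def2-SVP in the gas phase lies 7.0 kcal/mol over the calculated value.

Do the two new bonds change together or one after the other? C5-C9 is half changed at 55% of the stretch of the path in which the bonds change, and C1-C6 is half changed at 50% of that stretch. On the sequence, the blind forecast that C5-C9 would change before C1-C6 along the path stays open: the calculation does not settle it. As for the profile, the forecast that the path would run in one stage holds: the path runs in one stage.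

We go back to C5-C9 and C1-C6 once more: once 75% of the stretch of the path in which the bonds change lies behind, the electronic energy at B3LYP-D3(BJ)/def2-SVP in the gas phase has come to 1.2 kcal/mol below the minimum at the reactant end of the path; C5-C9 measures 2.00 Å (bond order 0.75), C1-C6 measures 1.80 Å (0.87).

The point at 75% of that stretch is not the path's end: its energy stands 40.6 kcal/mol above the minimum at the product end of the path. The calculation assigns the step a -41.8 kcal/mol reaction energy in electronic energy between the minima at the two ends of the path at B3LYP-D3(BJ)/def2-SVP in the gas phase.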